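Which bonds have to break in `CC(C)(C)C[C@:1]1([O:9]C)[N:4]=[N:2]1>>CC(C)(C)C[C:1][O:9]C.[N:4]#[N:2]`, and what becomes of the atoms they join?

The step drawn here, read from left to right, is a loss of dinitrogen from a diazirine to a carbene.

The bonds that have to break are C1-N4 and C1-N2, the two ring bonds from carbon to nitrogen. No bond forms between atoms that were apart. N4-N2, the bond between the two nitrogens, rises to a triple bond.

Now look at the molecule that carries these bonds. The reactant `C[O:9][C:1]1(CC(C)(C)C)[N:4]=[N:2]1` holds a three-membered ring of C1, N4 and N2. N4 and N2 are joined by a double bond, and each of them is bonded to C1 by a single bond. Neither nitrogen bears a substituent, and no atom carries a formal charge.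

C1 is the one ring atom with substituents, and it has two of them, with no hydrogen. One is O9, the oxygen of a methoxy group, bonded to C1 on one side and to a methyl carbon on the other. O9-C1 is drawn as a single bond on both sides of the arrow. The other substituent is a methylene carbon, and this carbon is bonded in turn to a tert-butyl group, whose central carbon bears three methyl groups. None of the atoms in that chain has a bond on the list of changes.

One molecule stands on the left and two stand on the right. In `C[O:9][C:1]CC(C)(C)C` the ring is gone, and C1 bears just two neighbours, O9 and the methylene carbon. N4 and N2 leave as dinitrogen, `N#N`.

B3LYP-D3(BJ)/def2-SVP, gas phase, for energies, geometries and harmonic frequencies alike; in this class one molecule passes through the saddle point, and both barriers count from the reactant at its lowest located minimum.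

The energy that vibrations keep at absolute zero, the zero-point energy, differs between starting point and saddle point: that difference is added.

A correction of -1.9 kcal/mol leads from 27.7 kcal/mol in electronic energy to 25.8 kcal/mol with zero-point energy.

Four in five of 53 counted reactions of the class show a correction from -2.4 kcal/mol to -1.7 kcal/mol, median -2.0 kcal/mol.

What to try on a further reaction of the class: take off 2.0 kcal/mol, allow a margin of 0.4 kcal/mol; at least four cases in five stayed inside that.

For this reaction the median correction gives 25.7 kcal/mol, the computed barrier 25.8 kcal/mol: a gap of 0.1 kcal/mol, inside the margin.

How often such an estimate holds was counted on some computed cases of the class; for further cases it may hold less often.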